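Problem. An ether gives up hydrogen from the two carbons that flank its oxygen: `CC(C)[CH2:8][O:3][CH3:7]>>CC(C)[CH:8]=[O+:3][CH2-:7].[H][H]`. How high is the barrier above the reactant, and how do C7-H7 and H7-H8 compare in how far along they are at the transition state? The saddle point and the energies at B97-D3/def2-mSVP are those of the data set of Grambow, Pattanaik and Green: electronic energies in the gas phase, each side as the set optimised it, the molecules of a side together as one complex. The set checked that the motion of the imaginary mode fits the bonds that change and reports no path followed down from the saddle point. Bond orders (Wiberg, IAO basis) and IAO charges are ours, at B3LYP-D3(BJ)/def2-SVP on the set's geometries, as is any energy named at that level.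

Solution. Read the drawn structures. O3 carries a methyl carbon, C7, on one side and a methylene carbon, C8, on the other, and C8 bears the isopropyl group. C7-H7 breaks, C8-H8 breaks, and H7-H8 forms, so the two hydrogens end up bonded to one another. What remains is drawn with a double bond between C8 and O3, a positive formal charge on O3 and a negative one on C7. The reacting atoms C8, O3, C7, H7 and H8 form a ring of five atoms at the transition state.

The forecaster reasoned that two strong bonds from carbon to hydrogen are given up for only one bond between hydrogens. It reasoned that the product side should therefore be very costly. The barrier was expected to sit clearly above that cost, because the forecaster judged the overlap in the ring to be poor. The forecaster concluded that the new bond between the hydrogens should be close to made. It thought that H7 might still be partly attached to C7.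

What do the energies say? The climb comes out as a barrier of 73.5 kcal/mol above the reactant. The step as a whole has a 72.7 kcal/mol reaction energy. That leaves a 0.7 kcal/mol reverse barrier above the products' complex. At this level, the saddle point lies closer in energy to the product side than the forecaster expected. On the height: the blind forecast of 100.0 kcal/mol for the barrier came out 26.5 kcal/mol too high.

Next, the geometry of the ring. The optimised saddle point shows 0.82 Å for H7-H8 and 1.86 Å for C7-H7 and 1.98 Å for C8-H8 at the transition state. The forecast of 0.95 Å for H7-H8 came out 0.13 Å too long, which counts as a hit. For the methyl side, the forecast of 1.55 Å for C7-H7 came out 0.31 Å too short.

How far has each bond changed? By bond order, H7-H8 stands at 81% of its change in bond order, and C7-H7 stands at 83% of its change in bond order. At the transition state, H7-H8, C7-H7 and C8-H8 are about equally far along.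

Answer: a barrier of 73.5 kcal/mol above the reactant at B97-D3/def2-mSVP; C7-H7 and H7-H8 equally far along at the transition state.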